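Start with what you can read off the drawing, `COC[CH2:5][OH:9].CC(C)[CH:3]=[O:7]>>COC[CH:5]=[O:9].CC(C)[CH2:3][OH:7]`. What sits at the reacting atoms? On the left, C5 bears the hydroxyl group of O9 and H9, along with H5 and a second hydrogen, and its carbon neighbour is a methylene group tied to a methoxy oxygen. C3 is the carbon of an aldehyde group: it carries O7 by a double bond, one hydrogen, and a carbon with two methyl groups on it. The step drawn here, read from left to right, is an uncatalysed transfer of two hydrogens from an alcohol to a carbonyl group. Now, which molecule is which? The alcohol is `COC[CH2:5][OH:9]`, methoxyethanol, and the carbonyl partner is `CC(C)[CH:3]=[O:7]`, isobutyraldehyde. What happens at the atoms? H5 passes from C5 to C3: H5-C5 breaks and H5-C3 forms. H9 passes from O9 to O7: O9-H9 breaks and H9-O7 forms. C5-O9 rises to a double bond, and C3-O7 drops to a single bond. What do you get? On the right, C5 is the aldehyde carbon of `COC[CH:5]=[O:9]`, methoxyacetaldehyde, and C3 is the carbon bearing the new hydroxyl group, O7 and H9, of `CC(C)CO`, isobutanol. The barriers told here are electronic energies, all at B3LYP-D3(BJ)/def2-SVP; every barrier is taken from the separated molecules; no structure was relaxed in a solvent model: each such model acts on the gas-phase geometries as they are. From the gas phase to a conductor-like polarizable continuum model of acetonitrile this step's barrier goes from 20.5 kcal/mol to 22.1 kcal/mol; the shift with the change of medium is +1.6 kcal/mol. Taking the 249 counted steps of the class together, the shifts centre on a median of +2.4 kcal/mol, with eight of ten inside +1.7 kcal/mol to +3.0 kcal/mol; this step is one of the counted; it lies below that span. Where a further step of this class comes in, its barrier in the gas phase plus 2.4 kcal/mol stands for the one in the conductor-like model of acetonitrile, plus or minus 0.7 kcal/mol, the farthest that the span runs from its median; the margin takes up the spread of the shift: how near a continuum model comes to a real solvent is another matter. For the step at hand, 20.5 kcal/mol plus 2.4 kcal/mol gives 22.9 kcal/mol, and the calculation in the conductor-like model of acetonitrile has 22.1 kcal/mol, a distance of 0.8 kcal/mol, outside the margin; the barrier in the gas phase, left as it is, lies 1.6 kcal/mol from the value computed in the conductor-like model of acetonitrile. With the geometries unchanged, a better level, ωB97M-V/def2-TZVP, gives this step a gas-phase barrier of 29.1 kcal/mol.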